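Look at what sits on the reacting atoms in `[CH:5]#[N+:8][NH-:7].C[C:2]#[C:4]c1ccc(F)cc1>>C[c:2]1[nH:7][n:8][cH:5][c:4]1-c1ccc(F)cc1`. In the first molecule, C5 and N7 each carry one hydrogen, with N8 between them. In the second, C2 carries a methyl group and C4 a para-fluorophenyl ring, and you can see that C2 and C4 share a triple bond. The step drawn here, read from left to right, is a 1,3-dipolar cycloaddition of a nitrile imine to an alkyne. Partner A is `[CH:5]#[N+:8][NH-:7]`, which bears C5, N7 and N8, and partner B is `C[C:2]#[C:4]c1ccc(F)cc1`, which bears C2 and C4.

Which bonds must form, then? C5-C4 forms and N7-C2 forms, so a five-membered ring closes through N8. You will need one convention from here on: the bond orders are of Wiberg's kind, in the IAO basis and the charges are IAO charges, at B3LYP-D3(BJ)/def2-SVP.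

What would you predict from the drawing alone? The forecaster judged partner A to be small and reactive. The forecaster assumed that the two substituents on the alkyne would slow the step somewhat, and it reasoned that bringing two molecules together would add an entropic cost. It reasoned that C5 was the more nucleophilic end of partner A. It argued that C4 was the better acceptor site, and it thought that the aryl ring could stabilise developing charge there, but this ranking is probably mistaken: the better acceptor site would normally be C2, where attack leaves the charge next to the ring. The forecaster concluded that C5-C4 would be further along than N7-C2 at the transition state. Both forming bonds should still be long there, and the forecaster expected C5-C4 to be the shorter of the two.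

Now go to the saddle point. How far apart are the reacting atoms? The optimised structure has C5-C4 at 2.30 Å and N7-C2 at 2.43 Å at the transition state. The forecast of 2.20 Å for C5-C4 turned out 0.10 Å too short, which counts as a hit. The forecast of 2.45 Å for N7-C2 turned out 0.02 Å too long, which counts as a hit.

How far has each new bond come? C5-C4 stands at 18% of its change in bond order, and N7-C2 stands at 15% of its change in bond order. The blind forecast that C5-C4 would be further along than N7-C2 at the transition state does not hold: at the transition state, C5-C4 and N7-C2 are about equally far along. Inside the partners, the same structure has a bond order of 2.13 for C5-N8 at the transition state and a bond order of 2.50 for C4-C2. Where does this point lie between the two ends? The transition state is early, and along the path the bonds change in one stage.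

Which partner gives up electrons? Partner A has given up 0.03 e of charge at the transition state, and partner B has taken up 0.03 e of charge at the transition state. And the frontier orbitals? The gap from the HOMO of partner A to the LUMO of partner B at B3LYP-D3(BJ)/def2-SVP, 5.6 eV, and the gap from the HOMO of partner B to the LUMO of partner A at B3LYP-D3(BJ)/def2-SVP, 5.5 eV, are about the same.

Now you can turn to the energies. Unless something else is named, an energy here is a free energy (low modes after Grimme, 1 M) at ωB97M-V/def2-TZVP on geometries from B3LYP-D3(BJ)/def2-SVP in the gas phase and a barrier is counted from the separated molecules. What does it cost to bend each partner into shape? The electronic distortion energy of partner B at B3LYP-D3(BJ)/def2-SVP in the gas phase, 8.5 kcal/mol, is smaller than that of partner A, 11.2 kcal/mol. Against that cost stands an electronic interaction energy of -11.1 kcal/mol between the two distorted partners at the transition state at B3LYP-D3(BJ)/def2-SVP in the gas phase.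

How high is the climb, then? For this step the calculation gives a 22.8 kcal/mol barrier at ωB97M-V/def2-TZVP//B3LYP-D3(BJ)/def2-SVP in the gas phase, in free energy (low modes after Grimme, 1 M), above the separated molecules. The blind forecast of 20.0 kcal/mol for the barrier in free energy (low modes after Grimme, 1 M) above the separated molecules at ωB97M-V/def2-TZVP//B3LYP-D3(BJ)/def2-SVP in the gas phase turned out 2.8 kcal/mol too low. And where does the step end? The far side of the path comes with a reaction energy of -90.1 kcal/mol at ωB97M-V/def2-TZVP//B3LYP-D3(BJ)/def2-SVP in the gas phase, in free energy (low modes after Grimme, 1 M), between the separate, relaxed molecules of the two sides.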